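Seeing `n1[c:8]([Cl:2])c(c(NC(C)C)c2c1nccn2)-c1c(cc(F)cc1F)F.n1[n-:1]ccc1>>c1[n:1](ncc1)-[c:8]1nc2c(c(NC(C)C)c1-c1c(cc(cc1F)F)F)nccn2.[Cl-:2]`, the forecaster thought of the chlorine-bearing ring as a strong acceptor. In kind, the step is an attack of an anion at a halogen-bearing aromatic carbon. Two bonds are at stake on the drawing: C8-N1 forms and C8-Cl2 breaks.

What would set the height of the barrier? The forecaster reasoned that the ring nitrogens could hold negative charge during the attack. It judged the pyrazolide a delocalised anion and only a moderate nucleophile. The trifluorophenyl ring next to the reaction site was expected to hinder approach somewhat. The isopropylamino group should donate electrons and mildly deactivate the ring. The two partners should also be well bound to each other, which would raise the barrier counted from that bound pair. The forecaster concluded that the activated ring would be offset by the stabilised nucleophile and the hindered approach.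

What should the transition state look like? Chloride was thought to be a good leaving group. The forecaster expected any anionic adduct to be only weakly stabilised. It pictured a single transition state with substantial bonding to both groups. C8-N1 should be well advanced there and should remain longer than a normal bond from a ring carbon to nitrogen. C8-Cl2 should be moderately stretched beyond its usual length.

Now to the numbers. OrbMol v2 (a neural network potential) provided energies and coordinates. The zero is the complex of the two partners, in gas-phase free energy (low modes treated after Grimme, at 298 K and 1 atm).

How high does the barrier lie? The computation finds a barrier of 4.2 kcal/mol. The blind forecast of 13.0 kcal/mol for the barrier ended up 8.8 kcal/mol too high. The start is one located arrangement of the partners, in one conformer, which need not be the lowest.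

And the step as a whole? It comes out with a -43.3 kcal/mol reaction energy, from one end of the path to the other, with the products together as one complex.

Where does the charge go at the transition state? GFN2-xTB provided both the charges and the Wiberg bond orders. The pyrazolide has given up electron density at the transition state, and the substrate has taken up electron density at the saddle point.

Next comes the forming bond. On the product side the computed structure shows C8-N1 of length 1.43 Å at the product end. The saddle point shows C8-N1 with a bond order of 0.30 at the saddle and C8-N1 at 2.13 Å at the saddle. The guess of 1.90 Å for C8-N1 proved 0.23 Å too short.

That leaves the breaking bond. On the reactant side the structure has C8-Cl2 at 1.73 Å at the path's reactant end. The transition state has C8-Cl2 with a bond order of 0.94 at the saddle point and C8-Cl2 at 1.76 Å at the saddle point. The forecast of 2.00 Å for C8-Cl2 lay 0.24 Å too long. The potential approximates ωB97M-V with def2-TZVPD. A correction fitted to DFT on like steps lowered the energy of the saddle point by three tenths of a kcal/mol.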